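Look at `CC[C:1]#[N+:9][O-:3].C/[CH:2]=[N:8]/C>>CC[C:1]1=[N:9][O:3][C@@H:2](C)[N:8]1C` and pick out the bonds that have to be made: C1-N8 and O3-C2. Nothing drawn on the left comes apart outright. N8-C2 drops to a single bond, and C1-N9, drawn triple on the left, is drawn double on the right. What do you end up with? You get a ring of five atoms, running C1, N9, O3, C2, N8, with the ethyl group on C1 and a methyl group each on C2 and N8.

The step drawn here, read from left to right, is a 1,3-dipolar cycloaddition of a nitrile oxide to an imine.

At the saddle point, the reacting atoms form a ring of five atoms. That saddle point and the minima on both sides were optimised at B3LYP-D3(BJ)/def2-SVP, and every other level you meet today is a single point on those geometries. So two questions are open for you. How high does the saddle point stand above the separated molecules? And how far does that number differ from level to level?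

Start at home. The level is B3LYP-D3(BJ)/def2-SVP in the gas phase, the energies are given in electronic energy and a barrier is counted from the separated molecules, unless something else is named. For this step, the calculation finds a barrier of 6.6 kcal/mol above the separated molecules, in electronic energy at B3LYP-D3(BJ)/def2-SVP in the gas phase. The step as a whole comes to a -41.0 kcal/mol reaction energy between the separate, relaxed molecules of the two sides, in electronic energy at B3LYP-D3(BJ)/def2-SVP in the gas phase.

Where do you go from there? Take the levels name by name, and keep the basis set for the moment. The single point on the same basis set yields a barrier of 14.1 kcal/mol above the separated molecules, in electronic energy at B3LYP/def2-SVP//B3LYP-D3(BJ)/def2-SVP in the gas phase. Across the whole step, you now read a -34.1 kcal/mol reaction energy between the separate, relaxed molecules of the two sides, in electronic energy at B3LYP/def2-SVP//B3LYP-D3(BJ)/def2-SVP in the gas phase. With B3LYP-D3(BJ)/def2-SVP as the reference, B3LYP/def2-SVP//B3LYP-D3(BJ)/def2-SVP gives a barrier, counted from the separated molecules, that is 7.5 kcal/mol higher, in electronic energy in the gas phase.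

Now take a new name, with two basis sets in turn. With the first of them, you have a barrier of 9.8 kcal/mol above the separated molecules, in electronic energy at M06-2X/6-31G(d)//B3LYP-D3(BJ)/def2-SVP in the gas phase. The step itself stands at a -48.9 kcal/mol reaction energy between the separate, relaxed molecules of the two sides, in electronic energy at M06-2X/6-31G(d)//B3LYP-D3(BJ)/def2-SVP in the gas phase. With B3LYP-D3(BJ)/def2-SVP as the reference, M06-2X/6-31G(d)//B3LYP-D3(BJ)/def2-SVP gives a barrier, counted from the separated molecules, that is 3.2 kcal/mol higher, in electronic energy in the gas phase.

What does the second basis set give? Here the computed result is a barrier of 12.9 kcal/mol above the separated molecules, in electronic energy at M06-2X/def2-TZVP//B3LYP-D3(BJ)/def2-SVP in the gas phase. Its partner for the whole step is a -43.2 kcal/mol reaction energy between the separate, relaxed molecules of the two sides, in electronic energy at M06-2X/def2-TZVP//B3LYP-D3(BJ)/def2-SVP in the gas phase. With B3LYP-D3(BJ)/def2-SVP as the reference, M06-2X/def2-TZVP//B3LYP-D3(BJ)/def2-SVP gives a barrier, counted from the separated molecules, that is 6.3 kcal/mol higher, in electronic energy in the gas phase.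

Two names remain, so take them one at a time. The next single point brings a barrier of 10.8 kcal/mol above the separated molecules, in electronic energy at ωB97X-D/6-311+G(d,p)//B3LYP-D3(BJ)/def2-SVP in the gas phase. For the whole step, write down a -43.6 kcal/mol reaction energy between the separate, relaxed molecules of the two sides, in electronic energy at ωB97X-D/6-311+G(d,p)//B3LYP-D3(BJ)/def2-SVP in the gas phase. With B3LYP-D3(BJ)/def2-SVP as the reference, ωB97X-D/6-311+G(d,p)//B3LYP-D3(BJ)/def2-SVP gives a barrier, counted from the separated molecules, that is 4.2 kcal/mol higher, in electronic energy in the gas phase.

And the final name on your list? The saddle point now stands at a barrier of 10.3 kcal/mol above the separated molecules, in electronic energy at ωB97M-V/def2-TZVP//B3LYP-D3(BJ)/def2-SVP in the gas phase. The two sides of the step are separated by a -46.1 kcal/mol reaction energy between the separate, relaxed molecules of the two sides, in electronic energy at ωB97M-V/def2-TZVP//B3LYP-D3(BJ)/def2-SVP in the gas phase. With B3LYP-D3(BJ)/def2-SVP as the reference, ωB97M-V/def2-TZVP//B3LYP-D3(BJ)/def2-SVP gives a barrier, counted from the separated molecules, that is 3.7 kcal/mol higher, in electronic energy in the gas phase.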